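The step is the rearrangement `CO[C:3](=[CH2:5])[O:7][CH2:1]/[CH:2]=[CH:4]/C1OCCO1>>CO[C:3]([CH2:5][C@@H:4](C1OCCO1)[CH:2]=[CH2:1])=[O:7]`, and its reactant is best read along the chain of reacting atoms. C3 bears a methoxy group and O7, and a double bond joins it to C5, a terminal methylene carbon. This end of the molecule is a ketene acetal. O7 links C3 to C1, a methylene carbon, and C1 is bonded to C2. C2 and C4 share a double bond, drawn trans. C4 carries a hydrogen and a dioxolane ring, attached through the ring carbon that stands between the two ring oxygens. That ring has five atoms, and none of its bonds changes; the methoxy group also reappears intact in the product.

Read this way, C5, C3, O7, C1, C2 and C4 make an open chain of six atoms, with a double bond at each end and the single bond O7-C1 in the middle. The end atoms C5 and C4 are the carbons that are bonded to each other in the product. There C3 is the carbonyl carbon of a methyl ester, O7 is its carbonyl oxygen, and C5 is a methylene carbon between C3 and C4. C1 and C2 have become a vinyl group on C4. C4 therefore bears four different groups, and the product is drawn with a defined stereocentre there. At the saddle point the reacting atoms form a ring of six atoms in a boat shape.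

Each number in a solvent rests on single points at the gas-phase geometries, in electronic energy at B3LYP-D3(BJ)/def2-SVP, and is set against the gas phase; the barrier is counted from the minimum at the reactant end of the path; up to 0.5 kcal/mol counts as about the same. For passage through this saddle point, the calculation gives a barrier of 18.6 kcal/mol in the gas phase. For acetonitrile, the conductor-like model lowers the barrier by 0.2 kcal/mol; SMD raises it by 0.4 kcal/mol: both count as about the same as in the gas phase. For toluene, the conductor-like model lowers the barrier by 0.1 kcal/mol; SMD raises it by 0.4 kcal/mol: both count as about the same as in the gas phase. Acetonitrile and toluene leave the barrier about where the other does, 0.1 kcal/mol apart, both in the conductor-like model. The charges are IAO charges. The labelled atoms are, as drawn, the allylic methylene carbon C1, the alkene carbons C2 and C4, the acetal carbon C3, the terminal methylene carbon C5 and the linking oxygen O7; at them C5-C4 forms, O7-C1 breaks, C3-O7 and C1-C2 each rise to a double bond, and C5-C3 and C2-C4 each drop to a single bond. Signs aside, the labelled atoms bear about as much charge at the transition state as at the reactant end of the path. In every 100 steps computed alike whose labelled atoms bear about as much charge, signs aside, at the transition state, acetonitrile in the conductor-like model lowers the barrier in 55, raises it in 12 and leaves it about the same in 33: this step belongs to the 33 with about the same barrier; in SMD acetonitrile leaves this step's barrier about the same.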